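Let us begin with what the forecaster could see, and what not. It had the drawn structures, the bonds that change, the level and the medium. It had no number from any calculation. You are in the same position for a moment, so look at the reaction with me: `[H]/[N:4]=[C:3](\OC)[CH2:8][CH:2](C)[CH3:6]>>C[CH:2]=[CH2:6].CO[C:3]([NH2:4])=[CH2:8]`.

What can you read off the drawing? The reactant `[H]/[N:4]=[C:3](\OC)[CH2:8][CH:2](C)[CH3:6]` carries an imine nitrogen, N4, doubly bonded to C3, and C3 also bears a methoxy group. From C3 the chain runs to the methylene carbon C8 and on to C2, which holds two methyl groups. One of these methyl carbons is C6, and H6 is one of its hydrogens. On the product side you find two molecules, `C[CH:2]=[CH2:6]` and `CO[C:3]([NH2:4])=[CH2:8]`. Compare the two pictures. N4-H6 forms. C6-H6 breaks, and C2-C8 breaks. C2-C6 rises to a double bond, C8-C3 rises to a double bond, and C3-N4 drops to a single bond. Count the reacting atoms round: N4, C3, C8, C2, C6 and H6, a ring of six atoms at the transition state.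

How did the forecaster get from there to a barrier? The forecaster reasoned that N4 offers a fairly basic lone pair, which should help to take up the hydrogen. Against that, it reasoned that the hydrogen sits on an unactivated primary carbon. The forecaster thought that nothing would weaken the breaking carbon-carbon bond apart from the secondary character of C2. It also assumed that the functional would give somewhat low barriers for steps of this kind. Weighing these points, the forecaster guessed a barrier in the upper part of the range that it thought usual for such fragmentations.

And the geometry? The forecaster expected C2-C8 to be considerably stretched at the saddle point. It expected H6 to sit near the middle between its two partners or slightly beyond. The forecaster judged the step to cost energy, and it concluded that the transition state should look like the products. From the stretching and the energy cost it expected a late transition state.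

Bond orders (Wiberg, IAO basis) and IAO charges are ours, at B3LYP-D3(BJ)/def2-SVP on the geometries of the RGD1 data set. The saddle point and the energies are that set's own: electronic energies at B3LYP-D3/TZVP in the gas phase, each side as the set optimised it, each molecule on its own. The set assigned the saddle point to this reaction with a trained classifier, and it reports no path followed from it at a DFT level.

Now take the saddle point bond by bond. How long is the carbon-carbon bond that breaks? The optimised structure has C2-C8 measuring 2.10 Å at the transition state. On this distance, the forecast of 2.10 Å for C2-C8 came out exactly right, which counts as a hit. Next comes the hydrogen. On the carbon side the calculation finds C6-H6 measuring 1.48 Å. The forecast of 1.40 Å for C6-H6 came out 0.08 Å too short, which counts as a hit. On the nitrogen side you see N4-H6 measuring 1.22 Å.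

Lengths are one view of the ring, bond orders another. Around H6 the analysis yields an N4-H6 bond order of 0.54 and a C6-H6 bond order of 0.37. For the heavy-atom bond that breaks you get a C2-C8 bond order of 0.48. The three bonds that only change their order come with a C2-C6 bond order of 1.38, a C8-C3 bond order of 1.34 and a C3-N4 bond order of 1.40.

How far has each forming or breaking bond come? For the hydrogen: N4-H6 stands at 58% of its change in bond order, and C6-H6 stands at 61% of its change in bond order. C6-H6 and N4-H6 are about equally far along at the transition state. For the carbon skeleton, C2-C8 stands at 51% of its change in bond order at the transition state. Over the whole set, the three forming and breaking bonds have made 57% of their change in bond order on average. The same analysis reports a synchronicity of 0.95 at the transition state. As to where this places the saddle point between the two sides, the blind forecast that the transition state would be late does not hold: this is a central transition state.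

That leaves the energies. What does the fragmentation cost? The data set has a reaction energy of 32.0 kcal/mol. For the way back, propene and its partner face a reverse barrier above the separate products that comes to 23.8 kcal/mol. And how high is the climb in the forward direction? The computed answer is a barrier above the reactant that comes to 55.8 kcal/mol. Here the blind forecast of 56.0 kcal/mol for the barrier came out 0.2 kcal/mol too high, which counts as a hit.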